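`[Rh+2:4]<-1<-2<-3<-4([O:2]C(=[O:3])C(C)(C)C)(<-[c]5(C)[c-]1([c]2([c]4(C)[c]35C)C)C)<-[n:1]1c(-c2[cH:5]csc2)cc(c2cnn(c21)C(C)C)C(=O)Nc1ccncc1`

Next to the metal Rh4 sit the nitrogen N1 of a fused pyridine-type ring and the oxygen O2, whose carbon also carries O3, in the step drawn here: `[Rh+2:4]<-1<-2<-3<-4([O:2]C(=[O:3])C(C)(C)C)(<-[c]5(C)[c-]1([c]2([c]4(C)[c]35C)C)C)<-[n:1]1c(-c2[cH:5]csc2)cc(c2cnn(c21)C(C)C)C(=O)Nc1ccncc1>>[Rh+2:4]<-1<-2<-3<-4<-5([c:5]6c(-c7cc(c8cnn(c8[n:1]57)C(C)C)C(Nc5ccncc5)=O)csc6)(<-[c]5(C)[c]4(C)[c]1(C)[c-]2([c]35C)C)<-[O:2]=C(C(C)(C)C)[OH:3]` The ligands on Rh4 at the start include pentamethylcyclopentadienyl and pivalate. At the start C5 touches Rh4, although the drawing gives no bond. The thiophene ring holds C5 beside the carbon joined to the pyridine-type ring, the fused pyrazole carries an isopropyl group, and an amide links the pyridine-type ring to a further pyridine ring. By the drawing, Rh4-C5 and H5-O3 form, and C5-H5 breaks. The final form holds a five-membered chelate through N1 and C5, with the acid on Rh4 through O2. The drawing shows a metalation of an aromatic carbon by rhodium, with the proton passed to a bound carboxylate. The system is a singly charged cation, treated without a counterion. The source of the geometries and energies is OrbMol v2, a neural network potential.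

A blind forecast came first; it saw the kind of step, the drawing and a short note on the start, and no number. The forecaster placed C5 at a beta position of the thiophene and judged that metalation closed a five-membered chelate through N1 and C5, somewhat strained because the outer angles of a five-membered aromatic ring splay apart. The isopropyl-bearing fused pyrazole beside N1 was taken to crowd the groups on the metal and to raise saddle and product a little. With the start already assembled and the free oxygen O3 poised nearby, much of the pre-organisation seemed paid for, and the electron-rich thiophene carbon and the cationic metal seemed to make the proton transfer easy, which led the forecaster to expect a modest barrier. The saddle was pictured as late in metal-carbon bonding, with the bond from Rh4 to C5 nearly formed and the proton roughly shared. For the overall energy, the strong metal-aryl bond and the acid held through O2 were thought to offset the lost carboxylate hold and the chelate strain, leaving the step about thermoneutral, perhaps slightly uphill.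

C5-H5 passes from 1.09 Å in the starting form to 1.29 Å at the top of the barrier, and Rh4-C5 is 2.21 Å at the top of the barrier, against 2.59 Å in the starting form and 2.03 Å in the final form. H5-O3 runs from 1.34 Å at the top of the barrier to 0.98 Å in the final form. At the top of the barrier the angle C5-H5-O3 comes to 171°. The forecast of 2.21 Å for Rh4-C5 at the transition state met the computed value, and the guess for C5-H5 in the transition structure, 1.35 Å, came out 0.06 Å too long. Rh4-O2 measures 2.11 Å at the top of the barrier, against 2.05 Å in the starting form and 2.18 Å in the final form. The angle O2-Rh4-C5 is 96° at the top of the barrier. The angle N1-Rh4-C5 moves from 76° at the top of the barrier to 78° in the final form.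

OrbMol v2 aims to copy ωB97M-V/def2-TZVPD; a small network taught at that level on similar steps corrected the electronic energies. The electronic energies include no zero-point energy, and a hydrogen moves in this step. Barriers count from the starting form, in gas-phase electronic energy. The corrected profile carries a 6.1 kcal/mol barrier. One starting conformer lies behind the barrier. The forecast of 11.5 kcal/mol for the barrier was 5.4 kcal/mol too high. The second minimum sits 10.4 kcal/mol below the first, and the profile gives 16.5 kcal/mol for the reverse step. The guess for end minus start, 0.5 kcal/mol, ended up 10.9 kcal/mol too high. Opening the carboxylate chelate comes before this step and is not in the barrier. Just this one step of the cycle was calculated.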